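A: The amide, the alkene and all four rings stand unchanged on both sides of this step. Here is the molecule: `CC(C)(C)c1ccc(/[CH:1]=[C:2](\c2ccccc2)[C:6](=[O:3])[NH:4][c:7]2cc3c(c[cH:8]2)OCCO3)cc1`.
B: No bond forms or breaks: this is a rotation around the carbon-nitrogen bond in an N-aryl amide.
A: C6 carries O3, N4 and the alkene carbon C2. N4 carries H4 and C7, and C7 belongs to a benzene ring fused to a six-membered ring holding two oxygens. C2 also bears a phenyl ring, and its alkene partner C1 bears a phenyl ring with a tert-butyl group at the far end.
B: Both geometries and energies were obtained with OrbMol v2, which is a neural network potential.
A: Which group on N4 faces O3 at each end, and where do the two groups go at the top?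
B: C7 and H4 trade places: C7 is on the side of O3 in the first minimum, H4 in the second minimum. At the transition state both groups on N4 lean toward O3, one on each face of the carbonyl plane.
A: Follow the torsions, then.
B: The torsion O3-C6-N4-H4 moves from about 170° through 70° in the transition structure to about 5°. At the transition state the torsion angle O3-C6-N4-C7 comes to -59°; it is about 0° in the first minimum and about -165° in the second minimum.
A: What do the axis and the nitrogen do along the way?
B: C6-N4 stands at 1.45 Å at the transition state, against 1.37 Å in the first minimum and 1.37 Å in the second minimum. The angle sum at N4 is 360° in the first minimum, about 340° at the saddle point and 359° in the second minimum.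
A: Does the turning stay on C6-N4, or do the bonds on either side join in?
B: C2-C6 turns as well on the way. The departure from flat about C2-C6 runs from about 45° through about 5° at the saddle to about 60°. N4-C7 turns as well on the way. In the first minimum the departure from flat about N4-C7 is about 15°, at the transition state about 40°, in the second minimum about 45°.
A: And the length of the bond from C6 to the alkene?
B: C6-C2 comes to 1.49 Å at the transition state, against 1.51 Å in the first minimum and 1.50 Å in the second minimum.
A: What stands behind these geometries?
B: OrbMol v2 stands in for ωB97M-V/def2-TZVPD.
A: And the energies?
B: The zero is the starting minimum, in gas-phase electronic energy. This step has a barrier of 12.9 kcal/mol. The path began from a single starting conformer.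
A: Where does the far side land?
B: The end lies at 0.2 kcal/mol against the start, which counts as level.
A: How many routes over the top were followed?
B: Only one of the two ways over the top was computed.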